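The acetoxy member is `CO[C:3]([O:8][CH2:9][C:1](OC(C)=O)=[CH2:4])=[S:7]>>CO[C:3](=[O:8])[S:7][CH2:4][C:1](OC(C)=O)=[CH2:9]`, and the phenyl member is `CO[C:3]([O:8][CH2:9][C:1](c1ccccc1)=[CH2:4])=[S:7]>>CO[C:3](=[O:8])[S:7][CH2:4][C:1](c1ccccc1)=[CH2:9]`. The pair shown is made of two reactions of a single class: from left to right as drawn, a [3,3] rearrangement of an O-allylic thiono compound to the S-allylic thiolo compound, drawn as one step each time.

Both reactions share a methoxy group on C3 and the three-carbon chain C9, C1, C4. On the left-hand side of each stands an O-allylic thiono compound: C3 bears S7 by a double bond and O8 by a single bond, O8 is bound to the methylene carbon C9, and C9 is bound to C1, which carries a double bond to the terminal methylene carbon C4. On the right-hand side stands the S-allylic thiolo isomer. Its new bond is S7-C4, and O8-C9 is lost. C3-O8 rises to a double bond and S7-C3 drops to a single bond. In the carbon chain, C9-C1 rises to a double bond and C1-C4 drops to a single bond.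

The one group that differs stands on C1. The acetoxy member has an acetoxy group there, bound to C1 through an oxygen atom; the phenyl member has a phenyl ring, bound to C1 through a ring carbon. On both sides of each reaction the group sits on C1, an atom of both changing carbon-carbon bonds and next to C4 and C9, the carbons of the new bond and the lost one. S7, O8 and C3 lie further off.

The same structures, those optimised at B3LYP-D3(BJ)/def2-SVP, are used at both levels; two reaction energies within 1.0 kcal/mol of each other are too close to call; otherwise the more negative one is named as the lower; both reaction energies are defined alike: the difference between the reactant and the product, each at its lowest located minimum, with the left-hand side subtracted; gas phase and electronic energy are common to the four reaction energies. For the reaction energy at M06-2X/def2-TZVP the calculation returns -16.3 kcal/mol for the acetoxy member and -14.9 kcal/mol for the phenyl member; the difference comes to 1.4 kcal/mol, and the lower value belongs to the acetoxy member. At ωB97M-V/def2-TZVP the reaction energy of the acetoxy member is -17.8 kcal/mol and that of the phenyl member -16.6 kcal/mol: the acetoxy member is lower in reaction energy by 1.2 kcal/mol. The difference, the phenyl member's reaction energy less the acetoxy member's, is what a formal exchange would cost or give: the phenyl member's reaction forwards together with the acetoxy member's backwards. The step from M06-2X/def2-TZVP to ωB97M-V/def2-TZVP changes the reaction energy of the acetoxy member by -1.5 kcal/mol and that of the phenyl member by -1.7 kcal/mol; with its sign, the difference is +1.4 kcal/mol before and +1.2 kcal/mol after the change, 0.2 kcal/mol apart. The count for this class covers 143 pairs built from 121 reactions: a reaction energy shifts by 1.6 kcal/mol in the median, a difference by 0.2 kcal/mol (sizes only); eight in ten differences change by 0.5 kcal/mol at most; of 70 pairs with a lower member at M06-2X/def2-TZVP, that member is still the lower at ωB97M-V/def2-TZVP in 55, the other one in none, and the call is too close in 15; this pair was itself counted. On a further pair from this class, estimate the difference at ωB97M-V/def2-TZVP by the one at M06-2X/def2-TZVP; eight times out of ten the two lie within 0.5 kcal/mol; the ranking is kept in 55 of 70 ranked pairs; single reaction energies are shifted at least twice as much, 1.6 kcal/mol against 0.2 kcal/mol in the median; the counts compare one setting with the other and give no verdict on either level. In this pair the difference changes by 0.2 kcal/mol, within the rule's 0.5 kcal/mol; at M06-2X/def2-TZVP as at ωB97M-V/def2-TZVP, the lower reaction energy belongs to the acetoxy member.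

How often such an estimate holds was counted on some computed cases of the class; for further cases it may hold less often.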